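Bonds to make and break, by label, straight from the drawing `COC(=O)[c:6]1c(=O)o[cH:7][cH:3][cH:5]1.CO[CH:9]=[CH2:8]>>COC(=O)[C@@:6]12C(=O)O[C@@H:7]([CH:3]=[CH:5]1)[CH2:8][C@H:9]2OC`: C6-C9 and C7-C8 are the new ones, and none breaks.

The step drawn here, read from left to right, is a Diels-Alder reaction of a 2-pyrone with an alkene.

The left side has two molecules. The pyrone `COC(=O)[c:6]1[cH:5][cH:3][cH:7]oc1=O` is a six-membered ring holding one oxygen and a lactone carbonyl. Its partner is methyl vinyl ether `[CH2:8]=[CH:9]OC`. The drawing pairs C6, which carries the methyl ester group, with C9, which carries the methoxy group and one hydrogen. It pairs C7, which carries one hydrogen and the ring oxygen, with C8, the methylene end of the ether.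

Inside the pyrone ring, C6-C5 drops to a single bond, C3-C7 drops to a single bond, and C5-C3 rises to a double bond. In the ether, C9-C8 drops to a single bond.

The right side is one molecule, `COC(=O)[C@@:6]12[CH:5]=[CH:3][C@@H:7]([CH2:8][C@H:9]1OC)OC2=O`. It is a bicycle with C6 and C7 as bridgeheads, linked by three two-atom bridges: the lactone unit, the C5-C3 double bond and the saturated C9-C8 link. C6 is now a quaternary carbon, and C8 is a ring methylene. The product is drawn with defined stereocentres at C6, C7 and C9.

The class is one in which two molecules become one; for both reaction energies the reactant side's energy is taken off the product side's: a difference between the separate, relaxed molecules of the two sides; energies, geometries and harmonic frequencies alike come from B3LYP-D3(BJ)/def2-SVP, gas phase; 298.15 K, every species an ideal gas at 1 atm. This step's reaction energy is -22.5 kcal/mol in electronic energy and -4.0 kcal/mol in free energy: a correction of +18.5 kcal/mol. By itself the entropy term is +15.6 kcal/mol: of two molecules' translation and rotation only one molecule's is left in the product; zero-point energy and thermal enthalpy make up the other +2.9 kcal/mol of the correction. Whatever the class, over 22,021 computed steps in which two molecules become one, the largest with 28 non-hydrogen atoms, the correction has a median of +18.1 kcal/mol, and four in five lie between +16.1 kcal/mol and +19.7 kcal/mol; where no class is known, add 18.1 kcal/mol to the electronic reaction energy and keep a margin of 2.0 kcal/mol. That count is mostly of cycloadditions, though, and a whole class of any kind can lie outside its margin, often at about 15 kcal/mol. Set apart as this class, 317 counted steps show a median correction of +18.8 kcal/mol, with +18.1 kcal/mol to +19.5 kcal/mol for four in five; the step told here stands inside that range. With the class known, add 18.8 kcal/mol to a further step's electronic reaction energy to get the one in free energy, with a margin of 0.7 kcal/mol, as far as that range reaches from the median; the margins told here describe the correction's spread, not the reaction energy's accuracy. This step by the coarser rule: -4.4 kcal/mol, against -4.0 kcal/mol from the calculation, a gap of 0.4 kcal/mol, inside that rule's margin of 2.0 kcal/mol. By the class's rule the estimate is -22.5 kcal/mol plus 18.8 kcal/mol, or -3.7 kcal/mol: a gap of 0.3 kcal/mol to the computed -4.0 kcal/mol, inside that rule's margin of 0.7 kcal/mol; here the class's rule comes nearer.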